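Notes to self, groups at the reacting atoms as drawn in `C[S@@:7]([CH2:2][CH3:5])=[N:9]S(=O)(=O)c1ccoc1>>[CH2:5]=[CH2:2].C[S:7][NH:9]S(=O)(=O)c1ccoc1`: S7 bears a methyl group, an ethyl group through its methylene carbon C2, and a double bond to N9. N9 bears a sulfonyl group, whose sulfur is joined to a furan ring at a carbon with no bond to the ring oxygen. C5 is the methyl end of the ethyl group, and H5 is one of its three hydrogens. S7 is drawn as a stereocentre in the reactant.

As drawn, from left to right, this step is a syn elimination of a sulfilimine over five centres, the nitrogen taking the beta hydrogen, giving an alkene and a sulfenamide.

One molecule goes in; ethene, made of C2 and C5, and the sulfenamide come out. H5 passes from C5 to N9: H5-C5 breaks and H5-N9 forms. C2-S7 breaks in the same step, and C5-C2 rises to a double bond. Each of these two carbons ends up with two hydrogens. The sulfur-nitrogen bond is drawn double on the left and single on the right. In the sulfenamide, the sulfur has two neighbours, its methyl carbon and N9, and the stereocentre is gone. N9 has three: S7, the former H5 and the sulfonyl sulfur.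

Nothing was optimised in a solvent model: the gas-phase geometries are kept, and the energy in such a model is computed on them as they are; each barrier stands above the reactant at its lowest located minimum; the barriers told here are electronic energies, all at B3LYP-D3(BJ)/def2-SVP. For this step the calculation gives a barrier of 22.4 kcal/mol in the gas phase and of 27.4 kcal/mol in a conductor-like polarizable continuum model of acetonitrile: a change of +5.0 kcal/mol. Across the 75 steps counted in this class, this change of medium moves the barrier by +3.2 kcal/mol in the median; +1.2 kcal/mol to +4.6 kcal/mol covers eight of ten steps; this step is one of the counted; it lies above that span. When a further step of the class is taken up, the barrier in the conductor-like model of acetonitrile is estimated as the one in the gas phase plus 3.2 kcal/mol; that estimate has a margin of 2.0 kcal/mol, the span's greatest distance from the median; the margin takes up the spread of the shift: how near a continuum model comes to a real solvent is another matter; more than half of the median shift is margin here (2.0 kcal/mol of 3.2 kcal/mol): the direction carries to a further step, the size much less so. Carried out on this step, the rule gives 22.4 kcal/mol plus 3.2 kcal/mol, that is 25.6 kcal/mol; the calculation in the conductor-like model of acetonitrile gives 27.4 kcal/mol; the gap, 1.8 kcal/mol, lies inside the margin; with nothing added the gap would be 5.0 kcal/mol; the margin goes by the span's longer side, so a step past the end that lies nearer the median may still be inside it. This step's gas-phase barrier is better taken from ωB97M-V/def2-TZVP, which on the same geometries gives 34.6 kcal/mol.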